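`[H]/N=[C:9](\[N:7]=[CH2:4])[C:3](=C)C`

I start with the bonds. C3-H4 forms. C4-H4 breaks. C9-C3 breaks. That is the whole list of bonds made and cut, and I hold on to it.

Now the molecule, `[H]/N=[C:9](\[N:7]=[CH2:4])[C:3](=C)C`. C9 sits in the middle. It carries an imine nitrogen with its hydrogen, it carries N7, and it carries C3. N7 is doubly bonded to C4, a methylene end, and H4 is one of the hydrogens on C4. C3 is the inner carbon of an isopropenyl group, with a methyl group and a terminal methylene on it.

I walk the chain: H4 on C4, C4 to N7, N7 to C9, C9 to C3. H4 leaves C4 and ends on C3. C3 lets go of C9 in the same step. The isopropenyl group departs with a new hydrogen as `C=[CH:3]C`. The rest is `N=[C:9]=[N+:7]=[CH-:4]`, drawn with a formal negative charge on C4 and a formal positive charge on N7. One molecule turns into two fragments.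

The whole step written out is `[H]/N=[C:9](\[N:7]=[CH2:4])[C:3](=C)C>>C=[CH:3]C.N=[C:9]=[N+:7]=[CH-:4]`.

The saddle point and the minima on both sides of it were optimised at B3LYP-D3(BJ)/def2-SVP in the gas phase. Every other level is a single point on those structures. I fix my convention now: unless something else is named, an energy here is an electronic energy at B3LYP-D3(BJ)/def2-SVP in the gas phase, and a barrier is counted from the minimum at the reactant end of the path.

What do I want to know? How high is the barrier at the level of the geometries? What number does each of the other levels give for this same saddle point? How many kcal/mol lie between them? And what does the dispersion term contribute?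

I take the barriers one by one. The geometries' own level yields a barrier of 79.3 kcal/mol in electronic energy above the minimum at the reactant end of the path at B3LYP-D3(BJ)/def2-SVP in the gas phase. With the dispersion term left off I get a barrier of 79.4 kcal/mol in electronic energy above the minimum at the reactant end of the path at B3LYP/def2-SVP//B3LYP-D3(BJ)/def2-SVP in the gas phase. Next in line stands a barrier of 85.9 kcal/mol in electronic energy above the minimum at the reactant end of the path at M06-2X/def2-TZVP//B3LYP-D3(BJ)/def2-SVP in the gas phase. The remaining level returns a barrier of 87.0 kcal/mol in electronic energy above the minimum at the reactant end of the path at ωB97M-V/def2-TZVP//B3LYP-D3(BJ)/def2-SVP in the gas phase.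

Now the reaction energies, same order of levels. The calculation finds a reaction energy in electronic energy between the minima at the two ends of the path at B3LYP-D3(BJ)/def2-SVP in the gas phase that comes to 65.1 kcal/mol. Then comes a reaction energy in electronic energy between the minima at the two ends of the path at B3LYP/def2-SVP//B3LYP-D3(BJ)/def2-SVP in the gas phase that comes to 63.6 kcal/mol. After that I note a reaction energy in electronic energy between the minima at the two ends of the path at M06-2X/def2-TZVP//B3LYP-D3(BJ)/def2-SVP in the gas phase that comes to 67.0 kcal/mol. The list closes with a reaction energy in electronic energy between the minima at the two ends of the path at ωB97M-V/def2-TZVP//B3LYP-D3(BJ)/def2-SVP in the gas phase that comes to 69.0 kcal/mol.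

Now the shifts of the barrier against the level of the geometries. On the dispersion term: at B3LYP-D3(BJ)/def2-SVP, in electronic energy, the D3(BJ) dispersion term moves the barrier, counted from the minimum at the reactant end of the path, by 0.1 kcal/mol, which counts as about the same. For the next level, in electronic energy in the gas phase, the change from B3LYP-D3(BJ)/def2-SVP to M06-2X/def2-TZVP//B3LYP-D3(BJ)/def2-SVP raises the barrier, counted from the minimum at the reactant end of the path, by 6.6 kcal/mol. And finally, in electronic energy in the gas phase, the change from B3LYP-D3(BJ)/def2-SVP to ωB97M-V/def2-TZVP//B3LYP-D3(BJ)/def2-SVP raises the barrier, counted from the minimum at the reactant end of the path, by 7.7 kcal/mol.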